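Picture what the forecaster had in hand: the drawn structures, the list of bonds that change, and nothing numerical at all. You can see the same things. The whole step is `C[C:1]#[CH:9].O[CH:3]([OH:8])[CH3:7]>>O[CH:3]=[O:8].C[C:1](=[CH2:9])[CH3:7]`. One reactant is the alkyne `[CH:9]#[C:1]C`, the other is the diol `[CH3:7][CH:3](O)[OH:8]`, and the products are `[O:8]=[CH:3]O` and `[CH2:9]=[C:1](C)[CH3:7]`. Which bonds change? H8-C9 forms and C7-C1 forms, while O8-H8 breaks and C3-C7 breaks. The reacting atoms C7, C3, O8, H8, C9 and C1 make a ring of six atoms at the transition state.

How did the reasoning go from there? The forecaster reasoned that handing over a saturated methyl carbon inside such a ring should be very demanding. It reasoned that C7 would have to be partly bonded to C3 and to C1 at once, and that carbon should bridge at a greater cost than hydrogen does. The barrier was therefore expected to stand above those of ordinary hydrogen transfers of this type. The forecaster thought the hydrogen transfer from O8 to C9 would be easy by comparison, so it expected H8-C9 to be relatively advanced and C7-C1 to be still long. The forecaster judged that the two breaking bonds would roughly balance the two forming ones, so it expected a central transition state.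

Now to the saddle point itself. The calculation gives 1.22 Å for H8-C9 and 2.32 Å for C7-C1 and 1.41 Å for O8-H8 and 1.91 Å for C3-C7 at the transition state. How far has each bond changed there? A word on terms: by bond order is meant the Wiberg bond order in the IAO basis, by charge the IAO charge, at B3LYP-D3(BJ)/def2-SVP on the data set's geometries. On the hydrogen side, H8-C9 stands at 62% of its change in bond order at the transition state, and O8-H8 stands at 67% of its change in bond order. On the methyl side, C7-C1 stands at 30% of its change in bond order, and C3-C7 stands at 40% of its change in bond order. Setting the two forming bonds side by side: at the transition state, H8-C9 is further along than C7-C1. For the two breaking bonds: O8-H8 is further along than C3-C7 at the transition state. Over all four, the four forming and breaking bonds have made 50% of their change in bond order on average at the transition state.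

How high is the climb? You need a convention before any energy: unless something else is named, an energy here is an electronic energy at B3LYP-D3/TZVP in the gas phase, and a barrier is counted from the separate reactants, each as the data set optimised it on its own. The energies are the RGD1 data set's own, at B3LYP-D3/TZVP; the set assigned the saddle point to this reaction with a trained classifier and reports no path followed from it at a DFT level; bond orders and charges are ours, at B3LYP-D3(BJ)/def2-SVP on the data set's geometries. The calculation gives a 71.7 kcal/mol barrier in electronic energy at B3LYP-D3/TZVP in the gas phase (above the separate reactants, each as the data set optimised it on its own). Between the two sides it gives a reaction energy of -36.0 kcal/mol in electronic energy at B3LYP-D3/TZVP in the gas phase (between the molecules of the two sides, each as the data set optimised it on its own). For the way back it gives a reverse barrier in electronic energy at B3LYP-D3/TZVP in the gas phase (above the separate products, each as the data set optimised it on its own) that comes to 107.6 kcal/mol.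

Now go through the items one at a time. On the barrier: the blind forecast of 66.0 kcal/mol for the barrier in electronic energy at B3LYP-D3/TZVP in the gas phase (above the separate reactants, each as the data set optimised it on its own) was 5.7 kcal/mol too low. On the hydrogen's new bond: the blind forecast of 1.40 Å for H8-C9 at the transition state was 0.18 Å too long. On the methyl group's new bond: the forecast of 2.20 Å for C7-C1 was 0.12 Å too short, which counts as a hit. On the position of the transition state: the blind forecast that the transition state would be central holds: this is a central transition state.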